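The groups at the reacting atoms can be read directly from the drawing, `C=CC[N+:5](=[CH2:1])[O-:9].CO[C:8](C)=[CH2:3]>>C=CC[N:5]1[CH2:1][C@@:8](C)(OC)[CH2:3][O:9]1`. The step drawn here, read from left to right, is a 1,3-dipolar cycloaddition of a nitrone to an alkene. On the left stands the nitrone `C=CC[N+:5](=[CH2:1])[O-:9]`. Its N5 bears an allyl group and a formal positive charge; N5 is joined by a double bond to C1, a methylene end, and by a single bond to O9, which bears a formal negative charge. Its partner is the alkene `CO[C:8](C)=[CH2:3]`, where C8 carries a methyl group and a methoxy group, and C3 is a methylene end with no substituent. On the right stands one molecule, `C=CC[N:5]1[CH2:1][C@@:8](C)(OC)[CH2:3][O:9]1`, which contains a ring of five atoms in the sequence N5, C1, C8, C3, O9. Two bonds are new on this side: C1-C8 forms, joining the carbon end of the nitrone to the substituted alkene carbon, and O9-C3 forms, joining the nitrone oxygen to the alkene's methylene end. C1-N5 drops to a single bond, and C8-C3 drops to a single bond. Both formal charges are absent from the product, in which N5 is a neutral ring nitrogen. C8 is a stereocentre there, drawn with one defined configuration. Each reaction energy is taken between the separate, relaxed molecules of the two sides; one set of geometries, optimised at B3LYP-D3(BJ)/def2-SVP, serves both levels; the energies are electronic, in the gas phase. This step's reaction energy is -23.9 kcal/mol at B3LYP-D3(BJ)/def2-SVP and -27.8 kcal/mol at ωB97M-V/def2-TZVP, a shift of -3.9 kcal/mol. Within the class, over 482 counted steps, the shift has its median at -3.8 kcal/mol; -6.0 kcal/mol to -2.4 kcal/mol holds eight of ten; among those counted, this step lies inside that span. On a further step of the class, the reaction energy at ωB97M-V/def2-TZVP is estimated as the one at B3LYP-D3(BJ)/def2-SVP less 3.8 kcal/mol, allowing 2.2 kcal/mol, that span's farthest reach from its median; it is the shift's spread that the margin measures: how near either level comes to the true value is another matter. For this step the rule yields -23.9 kcal/mol less 3.8 kcal/mol, that is -27.7 kcal/mol; at ωB97M-V/def2-TZVP the calculation gives -27.8 kcal/mol; the difference, 0.1 kcal/mol, is inside the margin.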